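`C[C:8]#[N+:1][CH2-:2].FC(F)(F)[C:5]1=[CH:6]CCCC1`

You ask: what happens to this ring closure when the group on C5 changes from trifluoromethyl to difluoromethyl?

Start with the drawing, `C[C:8]#[N+:1][CH2-:2].FC(F)(F)[C:5]1=[CH:6]CCCC1>>C[C:8]1=[N:1][CH2:2][C@H:6]2CCCC[C@@:5]12C(F)(F)F`. The molecule `[CH2-:2][N+:1]#[C:8]C` has a methyl group on C8 and a methylene end at C2, with N1 between them. The ring alkene `FC(F)(F)[C:5]1=[CH:6]CCCC1` has its double bond between C5 and C6: C5 carries the trifluoromethyl group, and C6 carries one hydrogen. The other member starts from `FC(F)[C:5]1=[CH:6]CCCC1`, with a difluoromethyl group at that same position, and nothing else differs. Two bonds form, C8-C5 and C2-C6, while C5-C6 drops to a single bond and N1-C8 drops from a triple to a double bond. The product `C[C:8]1=[N:1][CH2:2][C@H:6]2CCCC[C@@:5]12C(F)(F)F` holds a new five-membered ring of C8, N1, C2, C6 and C5, fused to the six-membered ring at C5-C6. The group that varies therefore sits on C5, an atom that gains a bond.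

From the structures alone, both groups would be expected to make C6 the electrophilic end of the double bond. The forecaster reasoned that the trifluoromethyl group was the stronger acceptor and would help the transition state more. The forecaster argued that the forming C8-C5 contact would still be long, so a penalty for the size of the group would be only partly felt. It concluded that the electronic effect should outweigh that penalty. The forecaster expected the trifluoromethyl member to have the lower barrier. It guessed a size for the gap as well.

What follows is electronic energy at ωB97M-V/def2-TZVP on geometries from B3LYP-D3(BJ)/def2-SVP in the gas phase, with each barrier counted from the separated molecules, wherever nothing else is named. The blind forecast that the trifluoromethyl member would have the lower barrier holds: the barrier in electronic energy above the separated molecules at ωB97M-V/def2-TZVP//B3LYP-D3(BJ)/def2-SVP in the gas phase for the trifluoromethyl member, 5.9 kcal/mol, is lower than that for the difluoromethyl member, 7.6 kcal/mol. On the size of the gap, the blind forecast of 1.5 kcal/mol for the gap by which the trifluoromethyl member would lie below the other, both barriers taken in electronic energy above the separated molecules at ωB97M-V/def2-TZVP//B3LYP-D3(BJ)/def2-SVP in the gas phase, came out 0.2 kcal/mol too small, which counts as a hit. Between the two members, the barrier in electronic energy above the separated molecules at ωB97M-V/def2-TZVP//B3LYP-D3(BJ)/def2-SVP in the gas phase of the difluoromethyl member lies 1.7 kcal/mol above that of the trifluoromethyl member.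

Now look at the saddle points themselves. Bond orders are Wiberg bond orders in the IAO basis, at B3LYP-D3(BJ)/def2-SVP. For their place on the path, the transition state is early in both members. The group stands on C5, and the bond to ask about now is C8-C5, with C2-C6 beside it. C2-C6 and C8-C5 are about equally far along at the transition state of the trifluoromethyl member. At the transition state of the difluoromethyl member, C2-C6 and C8-C5 are about equally far along. Set side by side, the two members are about the same in the mean share of their change in bond order that the two forming bonds have made, the share of its change in bond order that C8-C5 has made, the share of its change in bond order that C2-C6 has made and the synchronicity, all at the transition state.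

Where does the step end? The reaction energy in electronic energy between the separate, relaxed molecules of the two sides at ωB97M-V/def2-TZVP//B3LYP-D3(BJ)/def2-SVP in the gas phase for the trifluoromethyl member, -75.7 kcal/mol, and that for the difluoromethyl member, -75.2 kcal/mol, are about the same.

Back at the barriers, the barrier in electronic energy above the separated molecules at B3LYP-D3(BJ)/def2-SVP in the gas phase for the trifluoromethyl member, 2.4 kcal/mol, is lower than that for the difluoromethyl member, 3.8 kcal/mol.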